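Which bonds have to be made and broken in `C1CC1[N+:9](=[CH2:5])[O-:1].N#CC[CH:8]=[CH2:6]>>N#CC[C@H:8]1[CH2:5][N:9](C2CC2)[O:1][CH2:6]1`?

As drawn, from left to right, this step is a 1,3-dipolar cycloaddition of a nitrone to an alkene.

Two bonds form: C5-C8 and O1-C6. C5-N9 drops to a single bond, and C8-C6 drops to a single bond, and the atoms of each pair stay joined. N9-O1 is drawn as a single bond on both sides of the arrow. No bond is drawn as broken.

What does the first molecule bring to the reacting atoms? `[CH2:5]=[N+:9]([O-:1])C1CC1` is the nitrone, and its reacting atoms are the chain C5, N9, O1. C5 is a methylene end, double-bonded to N9. N9 carries the formal positive charge. O1 carries the formal negative charge and is bonded to N9 alone. The third substituent on N9 is a cyclopropyl group, joined through one of its ring carbons. That group bears no label, and none of its bonds changes.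

What does the second molecule bring? `[CH2:6]=[CH:8]CC#N` is the alkene, and its double bond joins C8 and C6. C6 is a methylene end and carries two hydrogens and no other group. C8 carries one hydrogen and a cyanomethyl group. The cyano group therefore stands one carbon away from C8, on the methylene next to it, and not on a reacting atom itself.

Which end of the nitrone meets which end of the alkene? The labels settle that. The methylene end C5 joins C8, the alkene carbon that bears the cyanomethyl group. O1 joins the methylene end C6.

What does the product look like? `N#CC[C@@H:8]1[CH2:6][O:1][N:9](C2CC2)[CH2:5]1` has a ring of five atoms. Read round, the ring runs N9, O1, C6, C8, C5 and closes on N9. The formal charges of the nitrone are gone from the drawn product. N9 keeps its cyclopropyl group and is now bonded to O1 and C5. C5 and C6 are both methylene groups of the ring. C8 keeps its hydrogen and its cyanomethyl group, and the product is drawn with a defined configuration at that carbon.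

What shape do the reacting atoms take at the saddle point? There, C5, N9, O1, C6 and C8 form a ring of five atoms, and the shape is exo.

At B3LYP-D3(BJ)/def2-SVP in the gas phase: electronic energies, counted from the complex of the two partners; a bond's progress is the share made of its change in Wiberg bond order between the path's two ends.

The step has a barrier of 18.2 kcal/mol and a reaction energy of -17.9 kcal/mol.

The saddle point in numbers: C5-C8 2.12 Å (bond order 0.43) and O1-C6 2.10 Å (bond order 0.38).

42%: so far, on the mean, the two forming bonds have come at the saddle point; over 415 steps of the class, computed alike, the median is 39%, and the middle eight tenths run from 30% to 42%: this step lies at the upper edge of that span, within a point of its end.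

These steps split at their median reaction energy, -20.9 kcal/mol: the more downhill half has its saddle points at a median of 37%, the other half at 41%: in this class the bonds have come less far at the saddle points of the more downhill steps; this step is of the less downhill half.

The 87 classes computed alike, cut in three by their median reaction energies: in the most downhill third (-107.9 kcal/mol to -31.5 kcal/mol) the classes' saddle points lie at a median of 27%, in the middle third at 39%, in the third at the uphill end (-9.5 kcal/mol to +39.7 kcal/mol) at 51%; this step's class, at -20.9 kcal/mol, is of the middle third; for related steps textbooks know this direction, the more downhill the earlier the saddle point, as the Hammond postulate.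

Eight of ten or more of the steps of this step's class keep within 9 points of its median; allow for as much on a next step of the class; less far the more downhill that next step is.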